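Take the drawing and look at which groups sit on or next to the reacting atoms: `CC(=O)[N-:6][N+:7](C)=[CH2:5].CC[C:9]#[CH:8]>>CC[C:9]1=[CH:8][CH2:5][N:7](C)[N:6]1C(C)=O`. The step drawn here, read from left to right, is a 1,3-dipolar cycloaddition of an azomethine imine to an alkyne. What is the first molecule on the left? It is the azomethine imine `[CH2:5]=[N+:7](C)[N-:6]C(C)=O`: N6 carries an acetyl group and a formal negative charge, N7 carries a methyl group and a formal positive charge, and N7 is double-bonded to C5, a methylene end. And the second? It is the terminal alkyne `[CH:8]#[C:9]CC`, in which C8 bears one hydrogen and C9 bears an ethyl group. On the right you have a single neutral molecule, `CC[C:9]1=[CH:8][CH2:5][N:7](C)[N:6]1C(C)=O`, with a ring of five atoms. Which bonds are new? Two bonds form: C5-C8 joins the methylene carbon to the hydrogen-bearing alkyne carbon, and N6-C9 joins the acetyl-bearing nitrogen to the ethyl-bearing alkyne carbon. And what is gone? The double bond C5-N7 drops to a single bond, the triple bond C8-C9 drops to a double bond, and the formal charges on N6 and N7 disappear from the drawing.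

Electronic energies in the gas phase are used throughout; by reaction energy is meant the difference between the separate, relaxed molecules of the two sides; only the level of the energy changes: the geometries are those of B3LYP-D3(BJ)/def2-SVP. For this step the calculation gives a reaction energy of -56.5 kcal/mol at B3LYP/def2-SVP and of -64.7 kcal/mol at B3LYP-D3(BJ)/def2-SVP; the shift is -8.2 kcal/mol. Within the class, over 137 counted steps, the shift has its median at -7.9 kcal/mol; -9.4 kcal/mol to -6.8 kcal/mol holds eight of ten; among those counted, this step lies inside that span. With a further step of this class in hand, the reaction energy at B3LYP-D3(BJ)/def2-SVP is estimated as the one at B3LYP/def2-SVP less 7.9 kcal/mol, with a margin of 1.5 kcal/mol, as far as that span reaches from the median; that margin is on the change of level alone. On this step: -56.5 kcal/mol less 7.9 kcal/mol gives -64.4 kcal/mol, against -64.7 kcal/mol at B3LYP-D3(BJ)/def2-SVP; 0.3 kcal/mol apart, inside the margin.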